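Which groups sit on or next to the reacting atoms? In the furan `Cl[c:9]1[cH:5][cH:3][cH:8]o1`, C9 carries a chlorine atom and is joined to the ring oxygen, and C8, on the other side of that oxygen, carries a hydrogen. In the methoxy member the furan is `CO[c:9]1[cH:5][cH:3][cH:8]o1`: the same ring, with a methoxy group on C9 in place of the chlorine. The partner in both members is the aldehyde `COC(=O)OC[CH:1]=[O:6]`, with its carbonyl carbon C1 and carbonyl oxygen O6 at one end and a methylene arm ending in a methyl carbonate at the other.

The reaction as drawn for the chloro member is `Cl[c:9]1o[cH:8][cH:3][cH:5]1.COC(=O)OC[CH:1]=[O:6]>>COC(=O)OC[C@@H:1]1[C@@H:8]2O[C@@:9](Cl)([CH:5]=[CH:3]2)[O:6]1`. Two bonds form, C8-C1 and C9-O6. C1-O6, C3-C8 and C5-C9 drop to single bonds, and C3-C5 rises to a double bond. The varied group stands on an atom that gains a bond.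

What would that group do to the barrier? The forecaster reasoned that positive charge would gather on C9 as C8 bonded to C1. It reasoned that a group able to give a lone pair into that charge should ease the addition. A methoxy group was thought to be an excellent donor of this kind. The forecaster judged chlorine a weak donor that mainly withdraws. The forecaster concluded that the methoxy member would have the lower barrier. It guessed a figure for the gap between the two.

Here the level is ωB97M-V/def2-TZVP//B3LYP-D3(BJ)/def2-SVP in the gas phase, energies are told in electronic energy and a barrier is measured from the separated molecules, save where something else is named. The members are compared by their exo transition states, and the endo ones are left out. The blind forecast that the methoxy member would have the lower barrier holds: the barrier in electronic energy above the separated molecules at ωB97M-V/def2-TZVP//B3LYP-D3(BJ)/def2-SVP in the gas phase for the chloro member, 21.3 kcal/mol, is higher than that for the methoxy member, 12.5 kcal/mol. For the size of the difference, the blind forecast of 4.0 kcal/mol for the gap by which the methoxy member would lie below the other, both barriers taken in electronic energy above the separated molecules at ωB97M-V/def2-TZVP//B3LYP-D3(BJ)/def2-SVP in the gas phase, came out 4.8 kcal/mol too small. Set side by side, the barrier in electronic energy above the separated molecules at ωB97M-V/def2-TZVP//B3LYP-D3(BJ)/def2-SVP in the gas phase of the chloro member lies 8.8 kcal/mol above that of the methoxy member. A second pair of barriers stands beside these: the barrier in electronic energy above the separated molecules at B3LYP-D3(BJ)/def2-SVP in the gas phase for the methoxy member, 9.9 kcal/mol, is lower than that for the chloro member, 19.4 kcal/mol.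

How far has each new bond come? The group sits at one end of the ring, on the carbon of C9-O6, and C8-C1 forms at the opposite end. Charges are IAO charges and bond orders are Wiberg bond orders in the IAO basis, at B3LYP-D3(BJ)/def2-SVP. C8-C1 is further along than C9-O6 at the transition state of the chloro member, and C8-C1 is further along than C9-O6 at the transition state of the methoxy member.

How evenly do the two bonds change? The synchronicity at the transition state of the methoxy member, 0.58, is smaller than that at the transition state of the chloro member, 0.72. Two charges and the overall progress come next: the two members are about the same in the mean share of their change in bond order that the two forming bonds have made, the charge on C8 and the charge on C1, all at the transition state. And the place of the saddle point on the path? The transition state is central in both members.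

Where does the step end? For the bridged product as drawn, the reaction energy in electronic energy between the separate, relaxed molecules of the two sides at ωB97M-V/def2-TZVP//B3LYP-D3(BJ)/def2-SVP in the gas phase for the methoxy member, -8.4 kcal/mol, is lower than that for the chloro member, -3.3 kcal/mol.

What charge sits on the two atoms of the second new bond? On C9, the atom that bears the group, the charge on C9 at the transition state of the methoxy member, 0.48 e, is more positive than that at the transition state of the chloro member, 0.27 e. On O6, the oxygen of the aldehyde, the charge on O6 at the transition state of the chloro member, -0.50 e, is more positive than that at the transition state of the methoxy member, -0.57 e.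

Does the barrier go along with the charge on O6 at the transition state?

In this pair the lower barrier in electronic energy above the separated molecules at ωB97M-V/def2-TZVP//B3LYP-D3(BJ)/def2-SVP in the gas phase goes with the more negative charge on O6 at the transition state.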